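`C[C@@:1]1(c2ccc([N+](=O)[O-])cc2)[CH:9]=[CH:6][O:2]1>>C/[C:1](c1ccc([N+](=O)[O-])cc1)=[CH:9]/[CH:6]=[O:2]`

`C[C@@:1]1(c2c(F)c(F)c(F)c(F)c2F)[CH:9]=[CH:6][O:2]1>>C/[C:1](c1c(F)c(F)c(F)c(F)c1F)=[CH:9]/[CH:6]=[O:2]`

The two reactions drawn here belong to one class: read from left to right, each is a four-electron ring opening of a 2H-oxete.

The 4-nitrophenyl member and the pentafluorophenyl member share the same four-membered ring: C1, C9, C6 and O2, with a double bond between C6 and C9 and the oxygen bridging C6 and C1. C1 is the saturated ring carbon. It carries a methyl group and an aryl ring and is a stereocentre as drawn. C9 and C6 each hold one hydrogen.

The drawing gives the bond changes, the same in both members. O2-C1 breaks, and the ring is open. C6-C9 drops to a single bond. C9-C1 rises to a double bond. O2-C6 rises to a double bond, and C6 ends up as an aldehyde carbon.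

The one thing changed is the aryl ring on C1. In the 4-nitrophenyl member it is a benzene ring with a nitro group para to the attachment point. In the pentafluorophenyl member all five remaining ring positions carry fluorine, two of them on the carbons next to the attachment point. Either way, the aryl ring is bonded directly to a reacting atom: C1, whose bond to O2 breaks.

Each product is an open-chain unsaturated aldehyde. C6 is the aldehyde carbon, joined to C9, and C1 keeps its methyl group and aryl ring. Across the C9-C1 double bond, the methyl group and C6 stand trans.

Which barrier is the lower is said only for gaps over 1.0 kcal/mol; no structure is optimised anew in the solvent model: the geometries are the gas-phase ones; for either member a barrier is the height above the reactant at its lowest located minimum; every barrier below is an electronic energy at B3LYP-D3(BJ)/def2-SVP.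

In the gas phase the barrier is 22.4 kcal/mol for the 4-nitrophenyl member and 23.9 kcal/mol for the pentafluorophenyl member: the 4-nitrophenyl member has the lower barrier, by 1.5 kcal/mol.

For the 4-nitrophenyl member the barrier in a conductor-like polarizable continuum model of toluene is 21.4 kcal/mol, for the pentafluorophenyl member it is 23.1 kcal/mol; between the two lies a gap of 1.7 kcal/mol, the 4-nitrophenyl member being the lower.

The barriers move by -1.0 kcal/mol for the 4-nitrophenyl member and by -0.8 kcal/mol for the pentafluorophenyl member between the gas phase and the conductor-like model of toluene: the gap (the pentafluorophenyl member's barrier less the 4-nitrophenyl member's) goes from +1.5 kcal/mol to +1.7 kcal/mol and so moves by 0.2 kcal/mol.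

Across 368 counted pairs of 264 reactions in this class, by size, the median move is 1.0 kcal/mol for a barrier and 0.2 kcal/mol for a gap, and eight gaps of ten move by 0.5 kcal/mol or less; where the gap is called in the gas phase, in 296 pairs, the order holds in the conductor-like model of toluene in 289, turns in none and is too close to call in 7; the count takes in this pair too.

Turning to a further pair of the class, the gap in the conductor-like model of toluene is estimated as the gap in the gas phase, plus or minus 0.5 kcal/mol in eight cases of ten; against a gap's 0.2 kcal/mol, a barrier's own median move is 1.0 kcal/mol: twice as much or more; these numbers leave aside how near the continuum model comes to the truth.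

Here the gap moves by 0.2 kcal/mol, which is within the allowance of 0.5 kcal/mol; the pair's order holds: the 4-nitrophenyl member has the lower barrier in the gas phase and in the conductor-like model of toluene.

How often such an estimate holds was counted on some computed cases of the class; for further cases it may hold less often.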